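On the alkene `CS[CH:3]=[CH2:7]`, a thiomethyl group sits on C3, while C7 at the other end is a bare methylene carrying two hydrogens. On the nitrile ylide `[CH:1]#[N+:8][CH2-:2]`, C1 at one end carries one hydrogen, N8 in the middle carries the formal plus charge, and C2 at the other end is a methylene with the formal minus charge. Each end of the ylide has to find one carbon of the alkene, and there are two ways to pair them.

On path 2 the new bonds are C1-C3 and C2-C7, as in `[CH:1]#[N+:8][CH2-:2].CS[CH:3]=[CH2:7]>>CS[C@H:3]1[CH:1]=[N:8][CH2:2][CH2:7]1`. Path 1 swaps the partners and makes C1-C7 and C2-C3, as in `[CH:1]#[N+:8][CH2-:2].CS[CH:3]=[CH2:7]>>CS[C@@H:3]1[CH2:2][N:8]=[CH:1][CH2:7]1`. C3-C7 drops to a single bond on both paths. Either product is drawn as a five-membered ring with one carbon-nitrogen double bond. The difference for anyone planning a synthesis is where the sulfur ends up: in `CS[C@H]1C=NCC1` the sulfur-bearing carbon stands next to the imine carbon, and in `CS[C@H]1CC=NC1` it stands between two methylene carbons.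

From these structures one would expect the two ends of the ylide to behave differently. The forecaster reasoned that C1 would be the electron-poor end and C2 the nucleophilic end, which is probably mistaken, as the nucleophilic end of a simple nitrile ylide is usually the nitrile carbon, here C1. It reasoned that the sulfur lone pair would push electron density toward C7, and that the same lone pair would help C3 carry positive charge. On its view of the ylide, the forecaster judged that C7 meeting C1 and C3 meeting C2 would be the matched pairing. The forecaster reasoned that path 2 would invert that pairing and put charge on the wrong atoms. The forecaster expected that path 1 would have the lower barrier.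

The level is ωB97M-V/def2-TZVP//B3LYP-D3(BJ)/def2-SVP in the gas phase and the energies are given in electronic energy, unless something else is named; a barrier is counted from the separated molecules. The blind forecast that path 1 would have the lower barrier does not hold: the barrier in electronic energy above the separated molecules at ωB97M-V/def2-TZVP//B3LYP-D3(BJ)/def2-SVP in the gas phase on path 2, 9.9 kcal/mol, and that on path 1, 10.2 kcal/mol, are about the same.

What do the two transition states look like? By bond order is meant the Wiberg bond order in the IAO basis, at B3LYP-D3(BJ)/def2-SVP. Take path 2 to begin with, where the sulfur-bearing C3 meets C1. In the optimised structure, C1-C3 at the transition state of path 2, 2.40 Å, is shorter than C2-C7, 2.44 Å. By bond order, C1-C3 has made 25% of its change in bond order at the transition state of path 2, and C2-C7 has made 27% of its change in bond order. As for the timing of the two bonds, C2-C7 and C1-C3 are about equally far along at the transition state of path 2.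

Now the swapped pairing, with the bare methylene C7 meeting C1 and C2 meeting C3. C1-C7 at the transition state of path 1, 2.34 Å, is shorter than C2-C3, 2.46 Å. Counting bond order again, C1-C7 has made 29% of its change in bond order at the transition state of path 1, and C2-C3 has made 27% of its change in bond order. At the transition state of path 1, C1-C7 and C2-C3 are about equally far along.

And where do these two saddle points stand on the way from the separated molecules to the ring? In the calculation, the transition state is early in both paths.

Back to the energies, with the two paths set side by side: the barrier in electronic energy above the separated molecules at ωB97M-V/def2-TZVP//B3LYP-D3(BJ)/def2-SVP in the gas phase of path 1 and that of path 2 lie 0.3 kcal/mol apart, which counts as about the same. Path 2 and path 1 lie too close to name a winner.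

The two ring products come next. Comparing them, the reaction energy in electronic energy between the separate, relaxed molecules of the two sides at ωB97M-V/def2-TZVP//B3LYP-D3(BJ)/def2-SVP in the gas phase on path 2, -75.1 kcal/mol, and that on path 1, -74.7 kcal/mol, are about the same.

One last pair of barriers comes from the geometry step itself. The barrier in electronic energy above the separated molecules at B3LYP-D3(BJ)/def2-SVP in the gas phase on path 2, 7.3 kcal/mol, and that on path 1, 7.3 kcal/mol, are about the same.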